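Exam question: in the reaction `CN(C)C(=O)[C:1]#[N+:9][S-:8].CC(C)(C)[C:3]#[CH:5]>>CN(C)C(=O)[c:1]1[n:9][s:8][c:3](C(C)(C)C)[cH:5]1`, which bonds change, and how high is the barrier on the way to the product?

C1 carries the dimethylamide group, joined through its carbonyl carbon, and is triple-bonded to N9. N9 carries a formal positive charge and is bonded to S8, which carries a formal negative charge and has no further neighbour. The species `CN(C)C(=O)[C:1]#[N+:9][S-:8]` is a nitrile sulfide: a chain of three atoms, C1, N9 and S8, with carbon at one end and sulfur at the other. The partner `[CH:5]#[C:3]C(C)(C)C` is a terminal alkyne: C3 carries the tert-butyl group, C5 carries one hydrogen, and the two are joined by a triple bond.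

The new ring takes three atoms from one molecule and two from the other. The product `CN(C)C(=O)[c:1]1[cH:5][c:3](C(C)(C)C)[s:8][n:9]1` is an isothiazole, a five-membered ring of three carbons, one nitrogen and one sulfur, with the nitrogen and the sulfur adjacent. Reading the labels across the arrow, C1-C5 forms and S8-C3 forms, so two bonds form and the ring closes. No bond breaks. C1-N9 and C5-C3 are triple bonds as drawn in the reactants and ring bonds as drawn in the product. In the product, C1 holds the dimethylamide group and is bonded to N9 and C5, C3 holds the tert-butyl group and is bonded to S8 and C5, and C5 keeps its hydrogen. The formal charges on N9 and S8 are gone, and the product is drawn neutral.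

Each number in a solvent rests on single points at the gas-phase geometries, in electronic energy at B3LYP-D3(BJ)/def2-SVP, and is set against the gas phase; the barrier is counted from the complex of the two partners; up to 0.5 kcal/mol counts as about the same. The saddle point in question lies on the path that joins C1 to C5 and S8 to C3. The calculation gives a barrier of 14.4 kcal/mol in the gas phase for this addition. The conductor-like model leaves the barrier unchanged to the tenth of a kcal/mol in acetonitrile and leaves it unchanged to the tenth of a kcal/mol in toluene: both count as about the same as in the gas phase. SMD raises the barrier by 0.3 kcal/mol in acetonitrile and raises it by 0.3 kcal/mol in toluene: both count as about the same as in the gas phase. Which of the two continuum models is used, the conductor-like one or SMD, moves the barrier by no more than 0.5 kcal/mol for either solvent. Charges are IAO charges. The labelled atoms are C1, N9 and S8 of the nitrile sulfide as drawn and C3 and C5 of the alkyne as drawn, and the bonds that change at them are C1-C5 and S8-C3, which form, and the two drawn triple bonds C1-N9 and C5-C3, which become ring bonds. At the transition state the labelled atoms bear about as much charge, signs aside, as at the reactant end of the path. In every 100 steps computed alike whose labelled atoms bear about as much charge, signs aside, at the transition state, acetonitrile in the conductor-like model lowers the barrier in 48, raises it in 17 and leaves it about the same in 35: this step belongs to the 35 with about the same barrier; in SMD acetonitrile leaves this step's barrier about the same.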